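What happens to the bonds in `C[S@@:2](=[N:9]C(=O)C#N)[C:8](C)(C)[CH3:4]>>C[S:2][NH:9]C(=O)C#N.C[C:8](C)=[CH2:4]`, and what can we learn about its barrier?

Three bonds are drawn to change: H4-N9 forms, while H4-C4 and C8-S2 break. As drawn, from left to right, this step is a syn elimination of a sulfilimine over five centres, the nitrogen taking the beta hydrogen, giving an alkene and a sulfenamide.

Start with the reactant. S2 carries a methyl group, the tert-butyl carbon C8 and a double bond to N9, and it is drawn as a stereocentre. N9 carries a carbonyl carbon, which in turn bears a cyano group. Counting from S2, C8 is the alpha carbon and C4 the beta carbon. C8 carries two methyl groups besides C4, and C4 is a third methyl carbon, with H4 as one of its three hydrogens. The five centres are H4, C4, C8, S2 and N9.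

Two molecules result. In the sulfenamide, N9 now bears the former H4, and the bond between sulfur and nitrogen is drawn single. In the alkene, C4-C8 rises to a double bond, and C4 is a methylene end.

B3LYP-D3(BJ)/def2-SVP, gas phase, for energies, geometries and harmonic frequencies alike; in this class one molecule passes through the saddle point, and both barriers count from the reactant at its lowest located minimum. The zero-point energy is the vibrational energy left at absolute zero; the saddle point's share less the starting point's is added to the electronic barrier. The electronic barrier of this step, 21.2 kcal/mol, becomes 17.5 kcal/mol with zero-point energy: the correction amounts to -3.7 kcal/mol. -3.7 kcal/mol is the median correction over 95 of the class's steps, and -3.9 kcal/mol to -3.5 kcal/mol holds four in five of them; the step told here lies inside that range. The electronic barrier of a further step, lowered by 3.7 kcal/mol, estimates the barrier with zero-point energy; the margin, 0.2 kcal/mol, was enough for at least four in five counted steps. On this step the rule predicts 17.5 kcal/mol, the calculation finds 17.5 kcal/mol, 0.0 kcal/mol away, inside the margin. With the geometries unchanged, a better level, ωB97M-V/def2-TZVP, gives this step an electronic barrier of 33.2 kcal/mol.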